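In `c1ccc([N-:5][N+:7]#[CH:4])cc1` a phenyl group sits on N5, which bears the formal negative charge. Next to it, N7 bears the formal positive charge and a triple bond to C4, and C4 carries one hydrogen. In `C[C:1](C)=[CH2:8]` two methyl groups sit on C1, and C8 is a methylene end.

The step as drawn is `c1ccc([N-:5][N+:7]#[CH:4])cc1.C[C:1](C)=[CH2:8]>>C[C:1]1(C)[N:5](c2ccccc2)[N:7]=[CH:4][CH2:8]1`.

As drawn, from left to right, this step is a 1,3-dipolar cycloaddition of a nitrile imine to an alkene.

C4-C8 forms and N5-C1 forms, and a ring of five atoms closes: C1, N5, N7, C4 and C8. C8-C1 drops to a single bond, and C4-N7 drops to a double bond. The product keeps the phenyl group on N5 and both methyl groups on C1.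

This step passes one saddle point, yet its barrier can be quoted as several numbers. How high is it, and what does each choice of energy and level make of it?

The level is ωB97M-V/def2-TZVP//B3LYP-D3(BJ)/def2-SVP in the gas phase, the energies are given in electronic energy and a barrier is counted from the separated molecules, unless something else is named. On that footing, the calculation finds a barrier of 7.0 kcal/mol above the separated molecules, in electronic energy at ωB97M-V/def2-TZVP//B3LYP-D3(BJ)/def2-SVP in the gas phase.

What becomes of that number from one kind of energy to the next? Zero-point energy is the vibrational energy that a molecule retains even at absolute zero. Adding this term gives a barrier of 7.8 kcal/mol above the separated molecules, in electronic energy with zero-point energy at ωB97M-V/def2-TZVP//B3LYP-D3(BJ)/def2-SVP in the gas phase.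

The next question concerns heat content. Here the step has a barrier of 7.5 kcal/mol above the separated molecules, in enthalpy at ωB97M-V/def2-TZVP//B3LYP-D3(BJ)/def2-SVP in the gas phase.

What happens when the thermal terms are carried through to the free energy? The same saddle point carries a barrier of 19.4 kcal/mol above the separated molecules, in free energy (harmonic, 1 atm) at ωB97M-V/def2-TZVP//B3LYP-D3(BJ)/def2-SVP in the gas phase.

Does the treatment of the low modes change that figure? The step comes out with a barrier of 20.4 kcal/mol above the separated molecules, in free energy (low modes after Grimme, 1 atm) at ωB97M-V/def2-TZVP//B3LYP-D3(BJ)/def2-SVP in the gas phase.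

And the standard state? The harmonic treatment yields a barrier of 17.5 kcal/mol above the separated molecules, in free energy (harmonic, 1 M) at ωB97M-V/def2-TZVP//B3LYP-D3(BJ)/def2-SVP in the gas phase. The other treatment yields a barrier of 18.5 kcal/mol above the separated molecules, in free energy (low modes after Grimme, 1 M) at ωB97M-V/def2-TZVP//B3LYP-D3(BJ)/def2-SVP in the gas phase.

The geometries can stay fixed while the level of theory changes. What does that do to the barrier? One set of structures, the saddle point and the minima on both sides as optimised at B3LYP-D3(BJ)/def2-SVP, gives a barrier in electronic energy above the separated molecules in the gas phase of 2.6 kcal/mol at B3LYP-D3(BJ)/def2-SVP, 4.8 kcal/mol at M06-2X/6-31G(d), 4.6 kcal/mol at PBE0-D3(BJ)/def2-TZVP and 7.0 kcal/mol at ωB97M-V/def2-TZVP.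

Each of two levels can also be set against the level of the geometries. As a shift, with B3LYP-D3(BJ)/def2-SVP as the reference, M06-2X/6-31G(d)//B3LYP-D3(BJ)/def2-SVP gives a barrier, counted from the separated molecules, that is 2.2 kcal/mol higher, in electronic energy in the gas phase. In the same way, with B3LYP-D3(BJ)/def2-SVP as the reference, PBE0-D3(BJ)/def2-TZVP//B3LYP-D3(BJ)/def2-SVP gives a barrier, counted from the separated molecules, that is 2.0 kcal/mol higher, in electronic energy in the gas phase.

Where does the step lead?

The step has a reaction energy of -54.6 kcal/mol between the minima at the two ends of the path, in electronic energy at B3LYP-D3(BJ)/def2-SVP in the gas phase.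

The step also has a reaction energy of -60.6 kcal/mol between the minima at the two ends of the path, in electronic energy at ωB97M-V/def2-TZVP//B3LYP-D3(BJ)/def2-SVP in the gas phase.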